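`COC(OC)[N:4]([CH:2]=[O:6])[Si:7](C)(C)C`

As drawn, N4 carries three groups: the formyl carbon C2, the silicon Si7 of a trimethylsilyl group, and a dimethoxymethyl group. C2 holds a hydrogen and the double-bonded oxygen O6, so O6 stands two bonds from N4 and three from Si7. The reaction under discussion is `COC(OC)[N:4]([CH:2]=[O:6])[Si:7](C)(C)C>>COC(OC)/[N:4]=[CH:2]/[O:6][Si:7](C)(C)C`. As drawn, from left to right, this step is a 1,3-shift of a silyl group from nitrogen to oxygen. As drawn, Si7-O6 forms and Si7-N4 breaks; N4-C2 rises to a double bond and C2-O6 drops to a single bond. The three methyl groups stay on Si7 in both structures, and the dimethoxymethyl group stays on N4.

From these structures one would expect the exchange to run through a ring of Si7, N4, C2 and O6. The forecaster reasoned that silicon could expand its coordination. It reasoned that the oxygen lone pair would reach silicon while the silicon-nitrogen bond was still largely present. The forecaster concluded that Si7-O6 would change earlier along the path than Si7-N4. The forecaster judged that the two ends should be of similar stability, so the transition state should sit near the middle of the path. The forecaster reasoned that hypervalent silicon would soften the cost of such a ring and that this would decide the height of the barrier. One concerted passage over one transition state was expected, with no intermediate on the way.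

Two conventions apply from here on. Barriers are counted from the minimum at the reactant end of the path; unless something else is named they are given in electronic energy, in the gas phase, at B3LYP-D3(BJ)/def2-SVP. Bond orders are Wiberg bond orders in the IAO basis. The atoms to watch along the path are Si7, O6 and N4.

Around Si7 in the calculation, 2% into the stretch of the path in which the bonds change, the electronic energy at B3LYP-D3(BJ)/def2-SVP in the gas phase stands at 7.9 kcal/mol above the minimum at the reactant end of the path; Si7-O6 is 2.60 Å long (bond order 0.07), Si7-N4 is 1.87 Å long (0.70).

Where does the transition state lie? The transition state lies at 41% of the stretch of the path in which the bonds change. The blind forecast that the transition state would be central holds: the two forming and breaking bonds have made 51% of their change in bond order at the transition state, on average: by that measure (under 40% early, over 60% late) it is central; where it lies on the way, in per cent of the stretch, is another measure.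

Do Si7-O6 and Si7-N4 change together or one after the other? Si7-O6 is half changed at 37% of the stretch of the path in which the bonds change, and Si7-N4 is half changed at 44% of that stretch. The blind forecast that Si7-O6 would change before Si7-N4 along the path has the numbers leaning in its favour: they put Si7-O6 ahead, though not by enough on every measure for a firm call.

On the height of the saddle point, the calculation reports an 18.1 kcal/mol barrier in electronic energy above the minimum at the reactant end of the path at ωB97M-V/def2-TZVP//B3LYP-D3(BJ)/def2-SVP in the gas phase. The path itself carries a 21.0 kcal/mol barrier in electronic energy above the minimum at the reactant end of the path at B3LYP-D3(BJ)/def2-SVP in the gas phase. The blind forecast of 24.0 kcal/mol for the barrier in electronic energy above the minimum at the reactant end of the path at B3LYP-D3(BJ)/def2-SVP in the gas phase lies 3.0 kcal/mol over the calculated value. On the shape of the path, the blind forecast that the path would run in one stage holds: the path runs in one stage.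

Turning again to Si7, N4 and O6, 74% into the stretch of the path in which the bonds change, the electronic energy at B3LYP-D3(BJ)/def2-SVP in the gas phase stands at 14.3 kcal/mol above the minimum at the reactant end of the path; Si7-O6 is 1.80 Å long (bond order 0.62), Si7-N4 is 2.44 Å long (0.15). The point at 74% of that stretch is not the path's end: its energy stands 10.4 kcal/mol above the minimum at the product end of the path. The step has a reaction energy in electronic energy between the minima at the two ends of the path at B3LYP-D3(BJ)/def2-SVP in the gas phase that comes to 3.9 kcal/mol.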